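Question: how far along its path does the saddle point of the step below lie, and where does that stand among the steps of its class?

Begin at the reactant end of the path, before any bond has started to change. The reaction as drawn is `C[N+:2]([CH-:3][C:5](C1CCCC1)=[CH2:8])=[CH2:4]>>C[N:2]1[CH:3]=[C:5](C2CCCC2)[CH2:8][CH2:4]1`. The step drawn here, read from left to right, is a 1,5-electrocyclisation of a C-vinyl azomethine ylide.

The reactant is `C[N+:2]([CH-:3][C:5](C1CCCC1)=[CH2:8])=[CH2:4]`, and its reacting atoms form an open chain of five: C4, N2, C3, C5, C8. C4 is a methylene end, doubly bonded to N2. N2 carries the formal positive charge. C3 is singly bonded to N2, carries the formal negative charge and bears one hydrogen. C3 is also singly bonded to C5, and C5 is doubly bonded to C8, the other methylene end.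

Beyond these atoms the structure bears two groups: a methyl group on N2 and a cyclopentyl group on C5. C3, the middle atom of the chain, bears neither group; the methyl group stands one atom from it on one side and the cyclopentyl group one atom from it on the other. C4 and C8 bear two hydrogens each and no other group. C4 lies next to the methyl-bearing N2, and C8 lies next to the cyclopentyl-bearing C5.

The two ends of the chain, C4 and C8, are the atoms that must meet. C4-C8 is the one bond that forms in this step, and it closes the ring. No bond breaks. Three drawn bonds change their order: C3-C5 rises to a double bond, N2-C4 drops to a single bond and C5-C8 drops to a single bond.

The product `CN1C=C(C2CCCC2)CC1` has a five-membered ring that holds one nitrogen atom and four carbon atoms. In the labelled form, `C[N:2]1[CH:3]=[C:5](C2CCCC2)[CH2:8][CH2:4]1`, the ring runs from N2 through C3, C5, C8 and C4 back to N2, with its double bond between C3 and C5. N2 keeps its methyl group as a neutral ring nitrogen, and C5 keeps its cyclopentyl group on a carbon of the ring double bond. C3 still bears one hydrogen, while C4 and C8 still bear two each. The product carries no formal charges.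

At B3LYP-D3(BJ)/def2-SVP in the gas phase: electronic energies, counted from the minimum at the reactant end of the path; a bond's progress is the share made of its change in Wiberg bond order between the path's two ends. 9.7 kcal/mol is the barrier, -40.2 kcal/mol the reaction energy. At the saddle point C4-C8 measures 2.48 Å (bond order 0.43). 31%: so far the forming bond has come at the saddle point; over 95 steps of the class, computed alike, the median is 31%, and the middle eight tenths run from 30% to 33%: this step lies at that median. Cut in two at their median reaction energy, -40.9 kcal/mol, these steps stand so: the more downhill half has its saddle points at a median of 31%, the other half at 32%: within a point of each other: in this class the two halves do not part; this step is of the less downhill half. Three classes computed alike, in the order of their median reaction energies, each with that median and with the median of how far the bonds have come at its saddle points: this step's own class, 95 steps: -40.9 kcal/mol, 31%; 103 steps of the kind a Wolff rearrangement: -23.2 kcal/mol, 40%; 83 steps of the kind a loss of dihydrogen from a cyclohexa-1,4-diene to an arene: -2.6 kcal/mol, 48%. In this step's class the bonds have come within 2 points of the class's median in eight of ten or more of the steps: so much to allow for on a next step of the class. At the more reliable ωB97M-V/def2-TZVP the median reaction energy for the Wolff rearrangement would be about -33 kcal/mol in place of -23.2 kcal/mol.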